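Start at the carbonyl. The compound `O=[C:2]1[CH2:6][C:7](c2ccc(F)cc2)=[CH:5][CH2:1][O:4]1` is a cyclic ester whose ring holds six atoms. The carbonyl carbon C2 carries a double-bonded oxygen and is tied to the ring oxygen O4. On its other side C2 is bonded to the methylene C6. C6 is bonded to C7, which bears the fluorophenyl group and has no hydrogen. C7 is double-bonded to C5, a ring carbon with one hydrogen. C5 is joined to a second methylene, C1, and C1 closes the ring back to O4. So the two methylenes flank the ring double bond, one reaching the carbonyl carbon and the other the ring oxygen. The fluorine sits on the aryl ring, opposite the point where that ring is attached to C7.

The step drawn here, read from left to right, is a retro-hetero-Diels-Alder loss of carbon dioxide from a 3,6-dihydro-2-pyranone to a diene.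

Two bonds break, C6-C2 and C1-O4. C6-C7 and C5-C1 each rise to a double bond, C7-C5 drops to a single bond, and O4-C2 rises to a double bond. C2 and its two oxygens leave as `O=C=O`. The four remaining ring carbons and the aryl group make up the diene `C=CC(=C)c1ccc(F)cc1`.

Given only these structures, the forecaster reasoned that six electrons would move in a cycle through a single transition state, so the path should run in one stage. The forecaster expected the two breaking bonds to behave differently. The forecaster argued that stretching C1-O4 would begin to build allyl-like delocalisation over C1, C5 and C7. That stretch should also push electron density onto the oxygen, and the carbonyl should readily take it up. C6-C2 was thought to have less to gain from early stretching. The carbon-oxygen bond should therefore run ahead, with the carbon-carbon bond catching up on the same slope. Even so, the forecaster expected a transition state lying roughly midway. On the barrier, the forecaster reasoned that two strong ring bonds would have to break while carbon dioxide would repay that only after the transition state. The fluorophenyl group on C7 should conjugate with the forming diene and should lower the barrier somewhat. The forecaster concluded that the climb would be thermally demanding.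

Now to the calculation. The level is B3LYP-D3(BJ)/def2-SVP in the gas phase and the energies are given in electronic energy, unless something else is named; a barrier is counted from the minimum at the reactant end of the path. By bond order is meant the Wiberg bond order in the IAO basis.

Watch the two breaking ring bonds: at 50% of the stretch of the path in which the bonds change the electronic energy at B3LYP-D3(BJ)/def2-SVP in the gas phase is 38.3 kcal/mol above the minimum at the reactant end of the path, with C6-C2 at 1.73 Å (bond order 0.67), C1-O4 at 2.21 Å (0.28).

Where does the transition state lie? The transition state lies at 51% of the stretch of the path in which the bonds change. The blind forecast that the transition state would be central holds: judged by how far the bond changes have come, the transition state is central.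

How much energy does this path ask for? The climb comes out as a barrier in electronic energy above the minimum at the reactant end of the path at B3LYP-D3(BJ)/def2-SVP in the gas phase that comes to 38.4 kcal/mol. Right beside it stands a barrier in electronic energy above the minimum at the reactant end of the path at ωB97M-V/def2-TZVP//B3LYP-D3(BJ)/def2-SVP in the gas phase that comes to 43.9 kcal/mol. The blind forecast of 37.0 kcal/mol for the barrier in electronic energy above the minimum at the reactant end of the path at B3LYP-D3(BJ)/def2-SVP in the gas phase lies 1.4 kcal/mol under the calculated value and counts as a hit.

Do the two ring bonds change together, or one after the other? At the transition state, C1-O4 is further along than C6-C2. C1-O4 reaches half of its change at 38% of the stretch of the path in which the bonds change, and C6-C2 reaches half of its change at 62% of that stretch. As for the sequence, the blind forecast that C1-O4 would change before C6-C2 along the path holds: along the path C6-C2 lags behind C1-O4.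

What does the path look like as a whole? The forecast that the path would run in one stage holds: the path has a single stage.

The same two bonds deserve a second look: at 95% of the stretch of the path in which the bonds change the electronic energy at B3LYP-D3(BJ)/def2-SVP in the gas phase is 19.4 kcal/mol above the minimum at the reactant end of the path, with C6-C2 at 2.31 Å (bond order 0.10), C1-O4 at 2.53 Å (0.02).

The point at 95% of that stretch is not the path's end: its energy stands 19.1 kcal/mol above the minimum at the product end of the path. The calculation gives a reaction energy in electronic energy between the minima at the two ends of the path at B3LYP-D3(BJ)/def2-SVP in the gas phase that comes to 0.3 kcal/mol.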